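A: We begin at the reactant end of the path, with the tetrazole ring closed. The step, with labels on the reacting atoms, is `Cc1ccc(-c2ccc(-[c:8]3[n:5][n:7][n:9](C)[n:1]3)o2)cc1>>Cc1ccc(-c2ccc([C:8]#[N+:1][N-:9]C)o2)cc1.[N:5]#[N:7]`.

B: Walk me round the ring on the left.

A: The tetrazole is a five-membered ring with one carbon and four nitrogens. Going round it, C8 is bonded to N5, N5 to N7, N7 to N9, N9 to N1, and N1 back to C8. C8 carries the furan ring, and another carbon of the furan carries a para-methylphenyl group. N9 carries a methyl group. The labels sit on the five ring atoms.

B: And the right-hand side?

A: Two species stand there. One is `[N:5]#[N:7]`, made of N5 and N7 alone. The other is `C[N-:9][N+:1]#[C:8]c1ccc(-c2ccc(C)cc2)o1`, which keeps C8, N1 and N9 in a chain, with the furan on C8 and the methyl group on N9. As drawn, from left to right, this step is a loss of dinitrogen from a 2,5-disubstituted tetrazole to a nitrile imine.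

B: Then the ring opens in two places and gives two molecules. Name the bonds that have to go.

A: Two bonds break: C8-N5 and N9-N7. On the right, C8-N1 and N7-N5 are drawn as triple bonds.

B: Settle the terms for the numbers.

A: Energies are given in electronic energy at B3LYP-D3(BJ)/def2-SVP in the gas phase, unless something else is named, and a barrier is counted from the minimum at the reactant end of the path. By bond order is meant the Wiberg bond order in the IAO basis, by charge the IAO charge.

B: Take C8-N5 and N9-N7 on the climb. What lengths and bond orders do they have at a point there?

A: In the calculation, at 26% of the stretch of the path in which the bonds change the electronic energy at B3LYP-D3(BJ)/def2-SVP in the gas phase is 31.0 kcal/mol above the minimum at the reactant end of the path, with C8-N5 at 1.44 Å (bond order 1.08), N9-N7 at 1.82 Å (0.74).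

B: Where does the transition state lie?

A: The transition state lies at 53% of the stretch of the path in which the bonds change.

B: How high does it stand?

A: The climb comes out as a 43.4 kcal/mol barrier in electronic energy above the minimum at the reactant end of the path at B3LYP-D3(BJ)/def2-SVP in the gas phase, with a 51.2 kcal/mol barrier in electronic energy above the minimum at the reactant end of the path at ωB97M-V/def2-TZVP//B3LYP-D3(BJ)/def2-SVP in the gas phase beside it.

B: How far have the bond changes come there?

A: Judged by how far the bond changes have come at the transition state, 66% on average (under 40% early, over 60% late), the transition state is late; the per cent of the stretch says where it lies on the way, which is another measure. Along the path the bonds change in one stage.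

B: Now the stretch past the transition state. What do C8-N5 and N9-N7 show there?

A: At 98% of the stretch of the path in which the bonds change the electronic energy at B3LYP-D3(BJ)/def2-SVP in the gas phase is 29.9 kcal/mol above the minimum at the reactant end of the path, with C8-N5 at 2.40 Å (bond order 0.08), N9-N7 at 2.54 Å (0.08). At 98% of that stretch the path is not yet at its end: the energy there lies 8.6 kcal/mol above the minimum at the product end of the path. The step comes with a 21.3 kcal/mol reaction energy in electronic energy between the minima at the two ends of the path at B3LYP-D3(BJ)/def2-SVP in the gas phase.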